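Start with the groups on and next to the reacting atoms, as the structures show them: `Fc1ccccc1[C:5]1=[CH:7][CH2:2][C:8](=[O:9])[CH2:1]1>>[O+:9]#[C-:8].Fc1ccccc1[C:5]([CH:7]=[CH2:2])=[CH2:1]`. As drawn, from left to right, this step is a cheletropic loss of carbon monoxide from a cyclic ketone to a diene. What sits at the carbonyl carbon C8? It carries O9 and has two methylene carbons as neighbours, C1 and C2. The ketone is a five-membered ring of C1, C2, C5, C7 and C8. Next to those methylene carbons lies the ring's carbon-carbon double bond, C7-C5: C1 is bonded to C5, and C2 to C7. C5 carries a phenyl group with fluorine on the carbon next to the point of attachment, and C7 carries one hydrogen. Which bonds must go? C2-C8 breaks and C1-C8 breaks, both at C8. The carbonyl unit is lost as carbon monoxide, drawn with a triple bond between C8 and O9, a negative charge on C8 and a positive one on O9. What becomes of the remaining four carbons? They form an open chain: C2-C7 rises to a double bond, C5-C1 rises to a double bond, and C7-C5 drops to a single bond. You now have the diene, with C1 and C2 as its methylene ends. A barrier is counted from the reactant at its lowest located minimum; barriers are told in electronic energy, at B3LYP-D3(BJ)/def2-SVP; nothing was optimised in a solvent model: the gas-phase geometries are kept, and the energy in such a model is computed on them as they are. This step has a barrier of 55.6 kcal/mol in the gas phase and one of 57.5 kcal/mol in a conductor-like polarizable continuum model of acetonitrile; the shift with the change of medium is +1.9 kcal/mol. Across the 453 steps counted in this class, the same change of medium shifts the barrier by +1.9 kcal/mol in the median, and by +1.0 kcal/mol to +2.4 kcal/mol in eight of ten; this step is one of the counted; it lies within that span. If a further step of this class is in question, the barrier in the conductor-like model of acetonitrile is estimated as the one in the gas phase plus 1.9 kcal/mol; the margin on that is 0.9 kcal/mol, the span's greatest distance from the median; the margin is as wide as the shift scatters in the class and says nothing of a model's accuracy. Put to this step, the rule gives 55.6 kcal/mol plus 1.9 kcal/mol, or 57.5 kcal/mol: to the tenth the barrier computed in the conductor-like model of acetonitrile; the barrier in the gas phase, left as it is, lies 1.9 kcal/mol from the value computed in the conductor-like model of acetonitrile.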